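The forecaster could see the structures and the bonds that change. It could see no number from the calculation. I start from the same place and read the drawing.

The step as drawn: `N#CC[C@@H:11]1[CH2:7][C@H:1]2[CH:6]=[CH:8][C@@H:3]1[CH:4]=[CH:10]2>>N#CC[CH:11]=[CH2:7].[cH:1]1[cH:6][cH:8][cH:3][cH:4][cH:10]1`.

The step drawn here, read from left to right, is a retro-Diels-Alder loss of an alkene from a bicyclooctadiene to an arene.

I read the reactant atom by atom. The ring C1, C6, C8, C3, C4, C10 has six members. C6-C8 and C4-C10 are drawn as double bonds. C1 and C3 are the bridgeheads. A two-carbon bridge links them: C7 is bonded to C1, and C11 is bonded to C3. C7 is a methylene. C11 carries the cyanomethyl group. The cyano group lies outside the bonds that break.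

Two bonds break: C1-C7 and C3-C11. C11-C7 rises to a double bond in the product alkene. The bridge leaves as `[CH2:7]=[CH:11]CC#N`, with the cyanomethyl group still on C11. The six ring carbons leave as the arene `c1ccccc1`. I count ten carbons on the left. Four go to the alkene and six go to the arene. That is all the drawing gives me.

Now the forecaster's reasoning. The forecaster reasoned that forming the arene ring would make the step strongly downhill. It concluded that the transition state would be early. It expected both breaking bonds to stay fairly short. The forecaster reasoned that a substituted carbon would support partial radical or polarized character better than a methylene. It expected C3-C11 to be stretched further than C1-C7. The forecaster argued that two sigma bonds must be loosened before the ring stabilization would arrive. It expected only a small effect from the cyano group one carbon away. It thought entropy would lower the free-energy barrier slightly.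

Now I go to the calculation, one question at a time. I take the lengths first, beginning with the bond to the methylene. The path opens with a C1-C7 distance of 1.57 Å at the reactant end of the path and reaches a C1-C7 distance of 2.06 Å at the transition state.

The forecast of 2.15 Å for C1-C7 turned out 0.09 Å too long, which counts as a hit.

The bond to the substituted carbon is next. The path opens with a C3-C11 distance of 1.58 Å at the reactant end of the path and reaches a C3-C11 distance of 2.14 Å at the transition state.

The forecast of 2.30 Å for C3-C11 turned out 0.16 Å too long.

C3-C11 at the transition state, 2.14 Å, is longer than C1-C7, 2.06 Å.

Lengths are one measure. I also want bond orders, across every bond that takes part. The charges are IAO charges and the bond orders are of Wiberg's kind, in the IAO basis, at B3LYP-D3(BJ)/def2-SVP.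

I begin with the two bonds that break. The calculation has C1-C7 with a bond order of 0.51 at the transition state and C3-C11 with a bond order of 0.46.

What happens in the ring? Around C1 I find C1-C6 with a bond order of 1.19 and C1-C10 with a bond order of 1.20. Around C3 I find C8-C3 with a bond order of 1.20 and C3-C4 with a bond order of 1.21.

Then the two ring bonds drawn double. Here I read C6-C8 with a bond order of 1.68 and C4-C10 with a bond order of 1.67.

One bond remains, the one inside the departing bridge. It comes with C11-C7 with a bond order of 1.39.

How far has each breaking bond travelled? I want this as a share of its whole change. C1-C7 stands at 47% of its change in bond order, and C3-C11 stands at 51% of its change in bond order.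

On average the two breaking bonds stand at 49% of their change in bond order.

C3-C11 and C1-C7 are about equally far along at the transition state.

That brings me to the position of the transition state on the path. The blind forecast that the transition state would be early does not hold: this is a central transition state.

As for the profile, the path has a single stage.

The energies remain. I take them in turn, the overall balance and then the climb. The setting, unless another is named: free energy (low modes after Grimme, 1 M), ωB97X-D/def2-TZVP//B3LYP-D3(BJ)/def2-SVP, the gas phase, with a barrier measured from the minimum at the reactant end of the path.

The whole step carries a -12.3 kcal/mol reaction energy in free energy (low modes after Grimme, 1 M) between the minima at the two ends of the path at ωB97X-D/def2-TZVP//B3LYP-D3(BJ)/def2-SVP in the gas phase.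

How high is the climb? The calculation arrives at a barrier that comes to 32.6 kcal/mol in free energy (low modes after Grimme, 1 M) above the minimum at the reactant end of the path at ωB97X-D/def2-TZVP//B3LYP-D3(BJ)/def2-SVP in the gas phase.

The blind forecast of 36.0 kcal/mol for the barrier in free energy (low modes after Grimme, 1 M) above the minimum at the reactant end of the path at ωB97X-D/def2-TZVP//B3LYP-D3(BJ)/def2-SVP in the gas phase turned out 3.4 kcal/mol too high.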